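Which bonds have to be made and broken between the labelled atoms of `C[CH:9]=[O:1].[H]/N=[CH:3]/[O:7]N>>[H]/N=[CH:3]/[O:1][CH:9](C)[O:7]N`? The steps of one class all share one pattern of changing bonds between the same elements; in this step two carbon-oxygen bonds form, a carbon-oxygen bond breaks and a carbon-oxygen double bond becomes a single bond; the members are steps that start from two molecules, taken from a public data set and computed anew. Of a structure only the changing bonds, and which of them have an atom in common, decide on membership; 10 non-hydrogen atoms is the largest member's size.

Which atoms carry these changes? One molecule is acetaldehyde, `C[CH:9]=[O:1]`. Its carbonyl carbon C9 bears a methyl group and a hydrogen, and its oxygen O1 is bonded to C9 alone.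

What is the other molecule? It is the open chain `[H]/N=[CH:3]/[O:7]N`. Its carbon C3 bears a hydrogen, a double bond to a nitrogen that carries a hydrogen, and a single bond to O7. The oxygen O7 is bonded in turn to an amino nitrogen.

What becomes of the bonds between these atoms? C9-O7 forms and O1-C3 forms, C3-O7 breaks, and C9-O1 drops to a single bond.

What do the reacting atoms make at the saddle point? There C9, O1, C3 and O7 form a ring of four atoms.

What is new in the product `[H]/N=[CH:3]/[O:1][CH:9](C)[O:7]N`? C9 now bears two singly bonded oxygens, O1 and O7, beside its methyl group and hydrogen, and C3 bears O1 where it bore O7.

Gas phase, electronic energies, barriers from the separated molecules; the geometries come from B3LYP-D3(BJ)/def2-SVP. From B3LYP/def2-SVP to B3LYP-D3(BJ)/def2-SVP this step's barrier goes from 46.9 kcal/mol to 42.8 kcal/mol: by -4.1 kcal/mol. Eight of ten of the 102 steps of its class computed alike show a move between -6.0 kcal/mol and -3.7 kcal/mol, with a median of -4.5 kcal/mol: this step lies inside that span. For a next step of this class computed alike: add the class's median to the barrier at B3LYP/def2-SVP and allow for 1.5 kcal/mol: in eight of ten or more of these steps the sum lay that near the barrier at B3LYP-D3(BJ)/def2-SVP. This step's own barriers, 46.9 kcal/mol at B3LYP/def2-SVP and 42.8 kcal/mol at B3LYP-D3(BJ)/def2-SVP, differ by 4.1 kcal/mol; with the median added the sum reads 42.4 kcal/mol and misses by 0.4 kcal/mol: within the allowance. This step is one of the 102 steps counted.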